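When people quote "the barrier" of a step, which number do they actually mean?

Let us take one step and look. Start with the bonds of this reaction, `C[C:3]1=[C:5](c2ccncc2)[C@@H:8]2CC[C@H:7]1[C:2]2=[O:9]>>C[C:3]1=[CH:7]CC[CH:8]=[C:5]1c1ccncc1.[C-:2]#[O+:9]`: C8-C2 and C7-C2 have to break, and no bond is made between atoms that were separate. C2 is the carbonyl carbon that bridges C7 and C8, and it departs with O9 as carbon monoxide. In the same step C8-C5 rises to a double bond, C3-C7 rises to a double bond, C5-C3 drops to a single bond, and C2-O9 gains triple-bond character. What remains is a six-membered ring with two double bonds, a methyl group on one ring carbon and a pyridine ring on its neighbour. The step drawn here, read from left to right, is a cheletropic loss of carbon monoxide from a cyclic ketone to a diene.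

Now your question has a shape. How high does the saddle point stand above the reactant? Does that height change with the kind of energy we count? What do the treatment of low modes and the standard state do to it? And where does the step end?

A barrier is a difference between two points, and every quoted barrier needs a convention. Here, the setting, unless another is named: electronic energy, ωB97M-V/def2-TZVP//B3LYP-D3(BJ)/def2-SVP, the gas phase, with a barrier measured from the reactant at its lowest located minimum. The bare electronic energy is where we begin, and for this saddle point the calculation gives a barrier that comes to 40.8 kcal/mol in electronic energy above the reactant at its lowest located minimum at ωB97M-V/def2-TZVP//B3LYP-D3(BJ)/def2-SVP in the gas phase.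

Zero-point energy is the vibrational energy that a molecule keeps even in its lowest state, and a bare electronic energy leaves it out. Counted at both points, it gives the step a barrier that comes to 38.1 kcal/mol in electronic energy with zero-point energy above the reactant at its lowest located minimum at ωB97M-V/def2-TZVP//B3LYP-D3(BJ)/def2-SVP in the gas phase. At the level that supplied the geometries, the barrier, counted from the reactant at its lowest located minimum, falls by 2.7 kcal/mol when electronic energy with zero-point energy takes the place of electronic energy at B3LYP-D3(BJ)/def2-SVP in the gas phase.

Enthalpy is the next kind of energy, and here the step carries a barrier that comes to 38.6 kcal/mol in enthalpy above the reactant at its lowest located minimum at ωB97M-V/def2-TZVP//B3LYP-D3(BJ)/def2-SVP in the gas phase. At the geometry level, the barrier, counted from the reactant at its lowest located minimum, falls by 2.2 kcal/mol when enthalpy takes the place of electronic energy at B3LYP-D3(BJ)/def2-SVP in the gas phase.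

Free energy comes after that. With harmonic vibrations throughout, the step carries a barrier that comes to 37.3 kcal/mol in free energy (harmonic, 1 atm) above the reactant at its lowest located minimum at ωB97M-V/def2-TZVP//B3LYP-D3(BJ)/def2-SVP in the gas phase. Now take the low modes after Grimme, and the step has a barrier that comes to 37.6 kcal/mol in free energy (low modes after Grimme, 1 atm) above the reactant at its lowest located minimum at ωB97M-V/def2-TZVP//B3LYP-D3(BJ)/def2-SVP in the gas phase.

The remaining choice is the standard state. In the harmonic treatment, the molar standard state gives a barrier that comes to 37.3 kcal/mol in free energy (harmonic, 1 M) above the reactant at its lowest located minimum at ωB97M-V/def2-TZVP//B3LYP-D3(BJ)/def2-SVP in the gas phase. With the low modes after Grimme, the molar standard state gives a barrier that comes to 37.6 kcal/mol in free energy (low modes after Grimme, 1 M) above the reactant at its lowest located minimum at ωB97M-V/def2-TZVP//B3LYP-D3(BJ)/def2-SVP in the gas phase.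

That leaves the far side of the saddle point, with the diene and carbon monoxide apart. The step has a reaction energy that comes to 8.0 kcal/mol in electronic energy between the minima at the two ends of the path at ωB97M-V/def2-TZVP//B3LYP-D3(BJ)/def2-SVP in the gas phase. The geometry level finds a reaction energy that comes to 10.3 kcal/mol in electronic energy between the minima at the two ends of the path at B3LYP-D3(BJ)/def2-SVP in the gas phase.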